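Bonds to settle on `N/C=C(\O)N[CH:6]=[O:9].[H][H]>>N/C=C(\O)N[CH2:6][OH:9]`: C6-Ha and O9-Hb have to be made, and Hb-Ha has to be broken. In this step a carbon-hydrogen bond forms, a hydrogen-oxygen bond forms, a hydrogen-hydrogen bond breaks and a carbon-oxygen double bond becomes a single bond; the steps of its class, steps that start from two molecules, taken from a public data set and computed anew, all share this pattern of bonds between the same elements. Of a structure only the changing bonds, and which of them have an atom in common, decide on membership; 9 non-hydrogen atoms is the largest member's size. Two neutral molecules come in. The organic one is an open chain of seven non-hydrogen atoms. An amino group sits on a carbon, that carbon is double-bonded to a second carbon, and the second carbon carries a hydroxyl group and a nitrogen. That nitrogen bears one hydrogen and a formyl group, which holds the reacting atoms C6 and O9. C6 carries its own hydrogen, the nitrogen and the double bond to O9, and O9 is bonded to C6 alone. The other molecule is dihydrogen, with Hb and Ha bonded to each other and to nothing else. It supplies both new hydrogens in the same step: Ha goes to C6 and Hb goes to O9. At the saddle point C6, O9, Hb and Ha form a ring of four atoms. In the product the formyl group has become a hydroxymethyl group on the nitrogen: C6 bears two hydrogens, one of them Ha, and O9 is a hydroxyl oxygen carrying Hb. Counted from the separated molecules: electronic energies, gas phase, geometries from B3LYP-D3(BJ)/def2-SVP throughout. This step's barrier is 69.4 kcal/mol at B3LYP-D3(BJ)/def2-SVP and 70.6 kcal/mol at ωB97M-V/def2-TZVP: it moves by +1.2 kcal/mol. That move has a median of +2.1 kcal/mol in its class (44 steps computed alike) and runs from +0.9 kcal/mol to +3.1 kcal/mol in eight of ten: this step lies inside that span. What carries over to a next step computed alike is the barrier at B3LYP-D3(BJ)/def2-SVP plus the class's median, with an allowance of 1.2 kcal/mol, as an estimate of the barrier at ωB97M-V/def2-TZVP: in the class itself that held for eight of ten or more of the steps. Taken as it is, this step's barrier at B3LYP-D3(BJ)/def2-SVP misses the one at ωB97M-V/def2-TZVP by 1.2 kcal/mol; the sum with the median, 71.5 kcal/mol, is 0.9 kcal/mol off, within the allowance. This step is itself among the 44 steps counted.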